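`CC(C)(C)O/[CH:5]=[CH:3]\[CH2:6][O:4][C:9]#[N:8]`

N8-C5 has to be made and O4-C6 has to be broken in `CC(C)(C)O/[CH:5]=[CH:3]\[CH2:6][O:4][C:9]#[N:8]>>CC(C)(C)O[C@H:5]([CH:3]=[CH2:6])[N:8]=[C:9]=[O:4]`. The step drawn here, read from left to right, is a [3,3]-sigmatropic rearrangement of an allylic cyanate or thiocyanate to an isocyanate or isothiocyanate. On the left stands an allylic cyanate. Its three-carbon chain runs C5, C3, C6, with a double bond between C5 and C3. C6 is a methylene carbon bonded to O4, and O4 carries the cyano group, in which C9 is triple-bonded to N8. C5 bears one hydrogen and a tert-butoxy group through its oxygen, and that oxygen and C6 stand cis across the double bond. C3 bears one hydrogen. On the right stands an isocyanate, with N8 bonded to C5. C3-C5 drops to a single bond, while C6-C3 rises to a double bond and makes C6 the methylene end of a vinyl group. C9-O4 rises to a double bond, and N8-C9, triple on the left, is double on the right. C5 now has four different partners: hydrogen, the tert-butoxy oxygen, N8 and C3. It is a stereocentre, drawn as one configuration, and the reactant has none. At the transition state the reacting atoms form a ring of six atoms. By reaction energy is meant the difference between the reactant and the product, each at its lowest located minimum; all energies are electronic energies in the gas phase; the geometries come from B3LYP-D3(BJ)/def2-SVP and stay the same at both levels. At B3LYP-D3(BJ)/def2-SVP this step's reaction energy is -24.4 kcal/mol; at ωB97M-V/def2-TZVP it is -22.8 kcal/mol; the shift is +1.6 kcal/mol. For this class (378 counted steps), the shift has a median of +5.6 kcal/mol, eight of ten from +2.3 kcal/mol to +8.8 kcal/mol; among those counted, this step lies under that span. On a further step of the class, the class's rule gives its reaction energy at ωB97M-V/def2-TZVP as the one at B3LYP-D3(BJ)/def2-SVP plus 5.6 kcal/mol, give or take 3.3 kcal/mol (how far the span above reaches from its median); that margin is on the change of level alone. Applied to this step, the rule turns -24.4 kcal/mol into -18.8 kcal/mol (plus 5.6 kcal/mol), against -22.8 kcal/mol at ωB97M-V/def2-TZVP; the difference, 4.0 kcal/mol, is outside the margin.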